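`CO[CH:4]=[C:5]=O.CC(C(C)C)=[C:6]=[O:9]`

Which bonds have to be made and broken when these two ketenes combine, and how high is the barrier?

Look for C4-C6 and C5-O9 in the reaction as drawn: `CO[CH:4]=[C:5]=O.CC(C(C)C)=[C:6]=[O:9]>>CO[C@H:4]1[C:5](=O)[O:9]/[C:6]1=C(/C)C(C)C`. As drawn, from left to right, this step is a [2+2] cycloaddition of two ketenes to a 4-alkylidene beta-lactone (the diketene type).

Take the two molecules one at a time. The left-hand molecule is methoxyketene. Its chain of double bonds runs from C4 through C5 to an unlabelled oxygen, and C4 carries one hydrogen and a methoxy group. The right-hand molecule is also a ketene, and its labels mark a different part of the chain. C6 is the central carbon, doubly bonded to O9 on one side and, on the other, to an unlabelled carbon that carries a methyl group and an isopropyl group.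

Now go through the changes bond by bond. C4-C6 forms, joining the carbon with the methoxy group to the central carbon of the other ketene. C5-O9 forms, joining the central carbon of methoxyketene to the oxygen of the other ketene. These are the two new bonds. No bond breaks outright, and you can check this atom by atom: each atom keeps every neighbour it had. C4-C5 drops to a single bond. C6-O9 drops to a single bond as well. The double bond from C5 to its own oxygen appears unchanged on both sides of the drawing, and so does the double bond from C6 to the carbon with the methyl and isopropyl groups.

What is new in the product is a four-membered ring of C4, C5, O9 and C6, in which C4 bears the hydrogen and the methoxy group as a stereocentre, C5 bears the carbonyl oxygen, O9 links C5 to C6, and C6 bears the exocyclic double bond.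

B3LYP-D3(BJ)/def2-SVP for energies, geometries and harmonic frequencies alike, ideal gases at 298.15 K and 1 atm each; in this class two molecules meet at the saddle point, and barriers count from the separated molecules. Added here are the changes in zero-point energy and thermal enthalpy and the entropy term, which is minus the temperature times the change in entropy. A correction of +14.0 kcal/mol leads from 12.4 kcal/mol in electronic energy to 26.4 kcal/mol in free energy. Two molecules become one unit at the saddle point, so free motion turns into vibration: the entropy term alone comes to +13.3 kcal/mol. Four in five of 272 counted reactions of the class show a correction from +13.1 kcal/mol to +14.9 kcal/mol, median +14.0 kcal/mol; here it lies inside that range. A margin of 0.9 kcal/mol around the electronic barrier plus 14.0 kcal/mol took in at least four in five of these reactions: keep it for a further reaction. Here: 12.4 kcal/mol plus 14.0 kcal/mol makes 26.4 kcal/mol, against 26.4 kcal/mol computed: 0.0 kcal/mol apart, inside the margin.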